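Question: how high is the barrier of this step, and which kind of energy and which starting point does that height belong to?

In `O=[N+]([O-])c1ccc(/[CH:1]=[CH:9]/[O:4][CH2:5][CH:2]=[CH2:7])cc1>>O=[N+]([O-])c1ccc([C@H:1]([CH2:7][CH:2]=[CH2:5])[CH:9]=[O:4])cc1` the reactant carries a para-nitrophenyl group on C1, and C1 is double-bonded to C9. C9 bears the ether oxygen O4, and O4 is joined to the allyl chain, with a methylene at C5 and a terminal double bond C2-C7. C1-C7 forms and O4-C5 breaks. C9-O4 rises to a double bond, C5-C2 gains double-bond character, and C1-C9 and C2-C7 each drop to a single bond. The step drawn here, read from left to right, is a Claisen-type [3,3]-sigmatropic rearrangement of an allyl vinyl or allyl aryl ether, sulfide or amine. The atoms C1, C9, O4, C5, C2 and C7 make up the ring at the transition state, and in the calculation it is a chair.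

The forecaster reasoned that C1 would carry partial radical or anionic character at the transition state. The forecaster reasoned that the nitroaryl group should stabilise that character and lower the barrier somewhat. The forecaster expected the loss of conjugation between the vinyl double bond and the ring to offset part of that gain. The forecaster argued that forming the aldehyde should drive the step strongly. The forecaster also expected the lost conjugation to make the exotherm a little smaller.

How high, then, is the barrier? All energies here keep one convention: the level is ωB97M-V/def2-TZVP//B3LYP-D3(BJ)/def2-SVP in the gas phase, the energies are given in electronic energy and a barrier is counted from the reactant at its lowest located minimum, unless something else is named. The calculation arrives at a barrier that comes to 32.1 kcal/mol in electronic energy above the reactant at its lowest located minimum at ωB97M-V/def2-TZVP//B3LYP-D3(BJ)/def2-SVP in the gas phase. The blind forecast of 27.0 kcal/mol for the barrier in electronic energy above the reactant at its lowest located minimum at ωB97M-V/def2-TZVP//B3LYP-D3(BJ)/def2-SVP in the gas phase proved 5.1 kcal/mol too low.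

The kind of energy can now be changed one term at a time. With zero-point energy, the calculation reaches a barrier that comes to 30.6 kcal/mol in electronic energy with zero-point energy above the reactant at its lowest located minimum at ωB97M-V/def2-TZVP//B3LYP-D3(BJ)/def2-SVP in the gas phase. Enthalpy comes next, with a barrier that comes to 30.1 kcal/mol in enthalpy above the reactant at its lowest located minimum at ωB97M-V/def2-TZVP//B3LYP-D3(BJ)/def2-SVP in the gas phase.

The free energy of activation is the difference in Gibbs free energy between the saddle point and the reactant. Here the step has a barrier that comes to 32.1 kcal/mol in free energy (harmonic, 1 atm) above the reactant at its lowest located minimum at ωB97M-V/def2-TZVP//B3LYP-D3(BJ)/def2-SVP in the gas phase. The barrier, counted from the reactant at its lowest located minimum, moves by 0.0 kcal/mol when free energy (harmonic, 1 atm) takes the place of electronic energy at B3LYP-D3(BJ)/def2-SVP in the gas phase: the two values count as about the same. A separate treatment of the low modes leads to a barrier that comes to 31.4 kcal/mol in free energy (low modes after Grimme, 1 atm) above the reactant at its lowest located minimum at ωB97M-V/def2-TZVP//B3LYP-D3(BJ)/def2-SVP in the gas phase. The choice of standard state comes last among the kinds, and it gives a barrier that comes to 32.1 kcal/mol in free energy (harmonic, 1 M) above the reactant at its lowest located minimum at ωB97M-V/def2-TZVP//B3LYP-D3(BJ)/def2-SVP in the gas phase. Its low-mode counterpart is a barrier that comes to 31.4 kcal/mol in free energy (low modes after Grimme, 1 M) above the reactant at its lowest located minimum at ωB97M-V/def2-TZVP//B3LYP-D3(BJ)/def2-SVP in the gas phase.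

The starting point of the count can be moved as well. The path itself begins at a minimum of its own, and from there the calculation has a barrier that comes to 31.2 kcal/mol in electronic energy above the minimum at the reactant end of the path at ωB97M-V/def2-TZVP//B3LYP-D3(BJ)/def2-SVP in the gas phase.

The last question is where the step leads. The step has a reaction energy that comes to -14.9 kcal/mol in electronic energy between the reactant and the product, each at its lowest located minimum at ωB97M-V/def2-TZVP//B3LYP-D3(BJ)/def2-SVP in the gas phase. The blind forecast of -14.0 kcal/mol for the reaction energy in electronic energy between the reactant and the product, each at its lowest located minimum at ωB97M-V/def2-TZVP//B3LYP-D3(BJ)/def2-SVP in the gas phase proved 0.9 kcal/mol too high, which counts as a hit. The path has a reaction energy that comes to -14.1 kcal/mol in electronic energy between the minima at the two ends of the path at ωB97M-V/def2-TZVP//B3LYP-D3(BJ)/def2-SVP in the gas phase. The same path shows a reaction energy that comes to -10.7 kcal/mol in electronic energy between the minima at the two ends of the path at B3LYP-D3(BJ)/def2-SVP in the gas phase.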